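`CC(C)(c1ccccc1)[C:7]#[CH:5].Cl[B:4](Cl)[Cl:3]`

Two bonds have to be made, C7-B4 and C5-Cl3, and one has to be broken, B4-Cl3, in the reaction `CC(C)(c1ccccc1)[C:7]#[CH:5].Cl[B:4](Cl)[Cl:3]>>CC(C)(c1ccccc1)/[C:7](=[CH:5]/[Cl:3])[B:4](Cl)Cl`. As drawn, from left to right, this step is a haloboration of an alkyne, boron and the halogen adding to one side over four centres. The alkyne `[CH:5]#[C:7]C(C)(C)c1ccccc1` has its carbon-carbon triple bond between C5 and C7. C5 is the end of the chain and carries one hydrogen. C7 carries a carbon that bears two methyl groups and a phenyl ring. The other molecule, boron trichloride `Cl[B:4](Cl)[Cl:3]`, has B4 bonded to three chlorine atoms, and Cl3 is the one that reacts. Neither molecule as drawn has a formal charge on any atom. Cl3 passes from B4 to C5, and C7-B4 is the new bond at boron. The boron atom ends up on the alkyne carbon that bears the substituent, and the chlorine atom on the terminal carbon. In the product `CC(C)(/[C:7](=[CH:5]/[Cl:3])[B:4](Cl)Cl)c1ccccc1`, B4 has C7 and two chlorine atoms as its neighbours, and C5 bears Cl3 and its hydrogen. Each alkyne carbon has two neighbours in the alkyne and three in the product. C7-C5, a triple bond in the alkyne, is drawn as a double bond in the product. Across that double bond, as drawn, B4 and Cl3 stand cis, and the hydrogen on C5 stands cis to the carbon with the two methyl groups. Every barrier is taken from the separated molecules; all barriers rest on electronic energies from B3LYP-D3(BJ)/def2-SVP; the geometries are those optimised in the gas phase, and a solvent model enters by single-point energies on them. This step's barrier is 14.0 kcal/mol in the gas phase and 9.6 kcal/mol in a conductor-like polarizable continuum model of acetonitrile; that makes a shift of -4.4 kcal/mol. Across the 56 steps counted in this class, the shift of the barrier has -3.3 kcal/mol as its median and -5.6 kcal/mol to -1.0 kcal/mol as the span of eight in ten; this step, itself counted, lies within that span. With a further step of the class in view, to get the barrier in the conductor-like model of acetonitrile, take 3.3 kcal/mol off the one in the gas phase; the margin that goes with the estimate is 2.3 kcal/mol (so far does the span reach from its median); the margin speaks of the shift alone and leaves open whether the continuum model is right; the margin of this class is larger than half of its median shift (2.3 kcal/mol against 3.3 kcal/mol): in eight of ten counted steps the barrier shifts the same way, by -5.6 kcal/mol at one end and -1.0 kcal/mol at the other. Taking this step as the case, 14.0 kcal/mol less 3.3 kcal/mol is 10.7 kcal/mol, beside 9.6 kcal/mol computed in the conductor-like model of acetonitrile, and that leaves 1.1 kcal/mol, inside the margin; had nothing been taken off, 4.4 kcal/mol would lie between the two.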